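The bonds to make and break are read from `C=C1[C-:6](C)[C@@H:4](N)[N+:5]1=C>>C=C(/[C:6](C)=[CH:4]/N)[N:5]=C`: C4-N5 breaks and C6-C4 rises to a double bond.

A carbon-nitrogen bond breaks and a carbon-carbon single bond becomes a double bond: this step and the other members of its class, steps that start from one molecule, taken from a public data set and computed anew, share this pattern of bonds. The class takes in which changing bonds share an atom and leaves out all else in a structure; in size the members go up to 10 non-hydrogen atoms.

What is the reactant? It is one molecule built on a four-membered ring, which runs from C4 to N5, on to a carbon that carries an exocyclic methylene group, on to C6 and back to C4.

What sits at the reacting atoms? C4 bears one hydrogen and an amino group, and it is a stereocentre as drawn. C6 bears a methyl group and the negative formal charge. N5 bears the positive formal charge and a double bond to a methylene carbon outside the ring.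

How do the charged atoms stand to the bond that breaks? N5 is one end of C4-N5, and C6 is joined to the other end, C4, so the two charged atoms are both bonded to C4.

What is new in the product? The ring is gone, and the molecule is an open chain with no formal charges. C4 is now an alkene carbon with its amino group, C6 an alkene carbon with its methyl group, and N5 a neutral nitrogen with two neighbours, doubly bonded to its methylene carbon.

Measured from the minimum at the reactant end of the path, the two barriers share one level, B3LYP-D3(BJ)/def2-SVP in the gas phase, which also gave geometries and harmonic frequencies; in this class one molecule passes through the saddle point. A barrier with zero-point energy is the electronic barrier plus the change in the energy that vibrations retain at absolute zero. With zero-point energy the barrier of this step reads 1.7 kcal/mol, in electronic energy 2.3 kcal/mol: they differ by the correction, -0.6 kcal/mol. Over 74 counted steps of the class: a median correction of -1.1 kcal/mol, -1.4 kcal/mol to -0.7 kcal/mol for four in five; this step's correction lies over that range. An estimate for a further step of the class: its electronic barrier with 1.1 kcal/mol taken off, give or take 0.4 kcal/mol; at least four counted steps in five bear that out. What the median correction gives here, 1.2 kcal/mol, misses the computed 1.7 kcal/mol by 0.5 kcal/mol: outside the margin.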